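I start with the drawing: `c1nc2c(c(n1)N)c(-c1cn(-c3c(OC[CH:7]=[CH2:4])[c:5]cc(Br)c3)nn1)nn2[C@@H]1CCCN(C1)C(C=C)=O>>n1(cc(-c2c3c(ncnc3N)n([C@@H]3CCCN(C3)C(=O)C=C)n2)nn1)-c1cc(Br)c[c:5]2c1OC[C@@H:7]2[CH2:4]`. C5 is an aryl carbon with an open valence. One neighbour of C5 carries the oxygen of an allyl ether. The ring carbon next to that neighbour carries a triazole. One ring carbon separates C5 from the carbon bearing bromine. From the oxygen, a methylene leads to C7, and C7 is double-bonded to the terminal C4. I commit to the bonds now. One bond forms, C7-C5. C4-C7 falls to a single bond. In the product C7 is a ring atom and C4 hangs off it as a methylene radical. In kind, the step is an attack of an aryl radical on an allyl group that makes a five-membered ring.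

What should the structures promise? The forecaster reasoned that the orbital at C5 would lie in the ring plane with high s character. It reasoned that such a radical would add to the alkene very readily. It expected an early transition state with a long forming bond, since the step should release much energy. The short tether should keep that bond from being much longer. The forecaster judged that freezing the rotations of the allyl chain would add to the free energy of the barrier.

Now the transition state. There I find C7-C5 measuring 2.33 Å in the transition state. The forecast of 2.30 Å for C7-C5 is 0.03 Å shorter than the calculated value. I check the other bond in all three pictures and note C4-C7 measuring 1.32 Å at the reactant end, C4-C7 at 1.34 Å in the transition structure and C4-C7 at 1.49 Å at the product end of the path. The new bond in the product stands as C7-C5 at 1.52 Å at the product end of the path.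

Energies next: the measure is gas-phase free energy (298 K and 1 atm, Grimme's treatment of low modes), from the reactant-side minimum. The geometries and energies were taken from OrbMol v2 (a neural network potential). For this step I get a barrier that comes to 3.8 kcal/mol. The blind forecast of 6.0 kcal/mol for the barrier lies 2.2 kcal/mol over the calculated value. I close the account with a reaction energy of -33.2 kcal/mol between the minima at either end. The path started from a single initial conformer. The potential mimics ωB97M-V in def2-TZVPD.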